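`CO[c:7]1[cH:5][cH:8]o[cH:3]1.C1CC1[CH:9]=[O:6]>>CO[C:7]1=[CH:5][C@H:8]2O[C@@H:3]1[C@H:9](C1CC1)[O:6]2`

`Br[c:7]1[cH:5][cH:8]o[cH:3]1.C1CC1[CH:9]=[O:6]>>Br[C:7]1=[CH:5][C@H:8]2O[C@@H:3]1[C@H:9](C1CC1)[O:6]2`

Read from left to right, both reactions drawn here are of one class: each is a hetero-Diels-Alder reaction of a diene with a heterodienophile.

The single change between the two structures is the group on C7: a methoxy group in the methoxy member, a bromo group in the bromo member. The diene of each member is a furan whose ring runs through C3, C7, C5, C8 and the ring oxygen. The partner in both is cyclopropanecarbaldehyde, with C9 as its carbonyl carbon, O6 as its carbonyl oxygen and a cyclopropyl group on C9. In both reactions two bonds form: C3-C9 and C8-O6. No pair of bonded atoms is parted in either reaction. C9-O6 drops to a single bond, C3-C7 and C5-C8 drop to single bonds, and C7-C5 rises to a double bond. C7 itself acquires no new bonding partner; it stands directly next to C3, which acquires one, and two atoms along the ring from C8, which acquires the other. Each product is bicyclic: a six-membered ring of C3, C7, C5, C8, O6 and C9, bridged between C3 and C8 by the former furan oxygen. The varied group stays on C7, now at the double bond C7-C5, and the cyclopropyl group stays on C9.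

Gaps of 1.0 kcal/mol or less are left uncalled; the barriers are given in electronic energy, in the gas phase; the geometries come from B3LYP-D3(BJ)/def2-SVP for both levels; a barrier means, for both members, the height above the separated molecules.

At B3LYP-D3(BJ)/def2-SVP one finds a barrier of 22.0 kcal/mol for the methoxy member and of 25.6 kcal/mol for the bromo member; between the two lies a gap of 3.6 kcal/mol, the methoxy member being the lower.

For the methoxy member the barrier at ωB97M-V/def2-TZVP is 22.7 kcal/mol, for the bromo member it is 26.5 kcal/mol; between the two lies a gap of 3.8 kcal/mol, the methoxy member being the lower.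

The methoxy member's barrier moves by +0.7 kcal/mol from B3LYP-D3(BJ)/def2-SVP to ωB97M-V/def2-TZVP, the bromo member's by +0.9 kcal/mol; with its sign, as the bromo member's barrier less the methoxy member's, the gap reads +3.6 kcal/mol and then +3.8 kcal/mol: a move of 0.2 kcal/mol.

With 509 pairs of 516 reactions of this class counted, the sizes of the moves have these medians: 5.1 kcal/mol for a barrier, 0.5 kcal/mol for a gap; for eight of ten gaps the move is 0.9 kcal/mol or less; 357 of the pairs have a gap that is called at B3LYP-D3(BJ)/def2-SVP: at ωB97M-V/def2-TZVP the order is kept in 331 of these, turned round in 1 and too close to call in 25; this pair is among those counted.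

When a further pair of the class is taken up, the gap at B3LYP-D3(BJ)/def2-SVP stands for the gap at ωB97M-V/def2-TZVP, give or take 0.9 kcal/mol in eight cases of ten; the barriers themselves move at least twice as far: 5.1 kcal/mol in the median against 0.5 kcal/mol; what is counted is what the change of level does to a pair's gap, not the error of either level.

For this pair the gap's move is 0.2 kcal/mol: within the 0.9 kcal/mol that covers eight cases of ten; the pair's order holds: the methoxy member has the lower barrier at B3LYP-D3(BJ)/def2-SVP and at ωB97M-V/def2-TZVP.

How often such an estimate holds was counted on some computed cases of the class; for further cases it may hold less often.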